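`CCC(=O)[C:4]1=[CH:3][O:2][C:6]1(C)C>>CCC(=O)[C:4]([CH:3]=[O:2])=[C:6](C)C`

`C[C:6]1(C)[O:2][CH:3]=[C:4]1c1cc(F)cc(F)c1>>C[C:6](C)=[C:4](c1cc(F)cc(F)c1)[CH:3]=[O:2]`

Taken from left to right as drawn, the one reaction is a four-electron ring opening of a 2H-oxete and so is the other.

The core is the same in the propanoyl member and the 3,5-difluorophenyl member. On the left-hand side of each stands a four-membered ring of O2, C3, C4 and C6, with a double bond between C3 and C4, a hydrogen on C3 and two methyl groups on C6. On the right-hand side of each stands an open-chain molecule: C3 is now an aldehyde carbon, and C6, with its two methyl groups, is joined to C4 by a double bond. The same bonds change in both reactions. O2-C6 breaks, so the ring is gone. O2-C3 rises to a double bond. C4-C6 rises to a double bond. C3-C4 drops to a single bond. The one group that is changed stands on C4, an atom whose bonds change, and it stands there on both sides of each reaction. In the propanoyl member it is a propanoyl group, bonded to C4 through its carbonyl carbon, with the carbonyl oxygen and the ethyl end further off. In the 3,5-difluorophenyl member it is a 3,5-difluorophenyl group, bonded to C4 through a ring carbon, with its two fluorine atoms further off.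

The level B3LYP-D3(BJ)/def2-SVP and electronic energy are common to the four reaction energies; a reaction energy is, for both members, the difference between the reactant and the product, each at its lowest located minimum, left-hand side subtracted from right-hand side; a difference of 1.0 kcal/mol or less is too close to call; above that, the lower reaction energy is the more negative or less positive one; the four numbers rest on the structures optimised in the gas phase.

The reaction energies in the gas phase are -16.0 kcal/mol (the propanoyl member) and -18.4 kcal/mol (the 3,5-difluorophenyl member): the 3,5-difluorophenyl member is lower in reaction energy by 2.4 kcal/mol.

In a conductor-like polarizable continuum model of toluene, -16.5 kcal/mol is computed as the reaction energy of the propanoyl member, -18.5 kcal/mol as that of the 3,5-difluorophenyl member; the two differ by 2.0 kcal/mol, with the 3,5-difluorophenyl member the lower.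

The 3,5-difluorophenyl member's reaction energy less the propanoyl member's equals the energy of an exchange on paper, in which the 3,5-difluorophenyl member's reaction runs forwards and the propanoyl member's backwards.

From the gas phase to the conductor-like model of toluene, -0.5 kcal/mol is the shift of the propanoyl member's reaction energy and -0.1 kcal/mol that of the 3,5-difluorophenyl member's; the difference reads -2.4 kcal/mol in the gas phase and -2.0 kcal/mol in the conductor-like model of toluene and so changes by 0.4 kcal/mol.

From 264 reactions of this class 368 pairs were formed and counted: the median sizes are 0.5 kcal/mol for the shift of a reaction energy and 0.3 kcal/mol for the change of a difference; in eight pairs out of ten the change stays at 0.6 kcal/mol or less; of 303 pairs with a lower member in the gas phase, that member is still the lower in the conductor-like model of toluene in 295, the other one in none, and the call is too close in 8; this pair is part of that count.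

In the case of one more pair from this class, take the difference as it stands in the gas phase and use that value in the conductor-like model of toluene: eight pairs out of ten stay within 0.6 kcal/mol; in 295 of the 303 ranked pairs the lower member stays the same; single reaction energies are shifted more, but less than twice as much: 0.5 kcal/mol against 0.3 kcal/mol in the median; whether the continuum model is right in itself, these counts do not say.

The rule, applied to this pair, misses by 0.4 kcal/mol, within the 0.6 kcal/mol allowed; and the 3,5-difluorophenyl member keeps the lower reaction energy from the gas phase to the conductor-like model of toluene.

How often such an estimate holds was counted on some computed cases of the class; for further cases it may hold less often.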